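`C/[CH:3]=[CH:6]\[CH2:4][O:2]/[CH:7]=[CH:8]/c1cccc(C(F)(F)F)c1`

Notes on this step. One bond to make, one to break: C8-C3 forms, O2-C4 breaks, and the whole reaction is `C/[CH:3]=[CH:6]\[CH2:4][O:2]/[CH:7]=[CH:8]/c1cccc(C(F)(F)F)c1>>C[C@H:3]([CH:6]=[CH2:4])[C@H:8](c1cccc(C(F)(F)F)c1)[CH:7]=[O:2]`.

Walk along the reactant. The methyl group sits on C3, and C3 is double-bonded to C6. C6 is bonded to the methylene carbon C4, C4 to the ether oxygen O2, and O2 to C7. C7 is double-bonded to C8, and C8 carries the aryl ring, with the trifluoromethyl group meta to the point of attachment. As drawn, the methyl group and C4 are cis across the first double bond, and O2 and the aryl ring are trans across the second.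

So the reacting atoms make a chain, C3, C6, C4, O2, C7, C8, with a double bond at each end and the single bond O2-C4 in the middle. This is an allyl vinyl ether, and the reaction is a Claisen rearrangement. The two chain ends, C3 and C8, are the atoms that have to meet.

Now the bookkeeping on the oxygen side: C7-O2 rises to a double bond and C8-C7 drops to a single bond, which gives the aldehyde at C7. On the other side, C4-C6 rises to a double bond and C6-C3 drops to a single bond, which leaves a terminal vinyl group on C3. No bond of the aryl ring changes, and the methyl group keeps its bond to C3.

The product has two neighbouring stereocentres: C3 holds the methyl and vinyl groups, C8 the aryl ring and the aldehyde carbon C7. All of this happens in the same step, and at the transition state the reacting atoms form a ring of six atoms, a boat.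

No structure was relaxed in a solvent: each number there rests on single points at the gas-phase geometries and is set against the gas phase; energies are electronic, at B3LYP-D3(BJ)/def2-SVP, the barrier counted from the minimum at the reactant end of the path; 0.5 kcal/mol or less counts as about the same.

The calculation puts this rearrangement at a barrier of 29.6 kcal/mol in the gas phase.

In acetonitrile the conductor-like model lowers the barrier by 1.3 kcal/mol and SMD lowers it by 0.4 kcal/mol: the second counts as about the same as in the gas phase.

In toluene the conductor-like model lowers the barrier by 0.7 kcal/mol and SMD leaves it unchanged to the tenth of a kcal/mol: the second counts as about the same as in the gas phase.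

Of the two solvents in the conductor-like model, acetonitrile gives the lower barrier, by 0.6 kcal/mol.

Charges are IAO charges.

The labelled atoms are the chain C3, C6, C4, O2, C7 and C8 as drawn, where C8-C3 forms, O2-C4 breaks, C7-O2 rises to a double bond, C4-C6 rises to a double bond, C8-C7 drops to a single bond and C6-C3 drops to a single bond.

The labelled atoms bear 0.16 e more charge, whatever its sign, at the transition state than at the reactant end of the path.

Take 100 steps computed alike whose labelled atoms bear over 0.10 e more charge, signs aside, at the transition state: acetonitrile in the conductor-like model lowers the barrier in 64 of them, leaves it about the same in 20 and raises it in 16; this step is among the 64 with the lower barrier; in SMD acetonitrile leaves this step's barrier about the same.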